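`c1ccc(-c2c[c:9]([O:2][CH2:11][CH:3]=[CH2:1])[cH:8][cH:10][cH:7]2)nc1`

Start with the oxygen O2. It sits on the ring carbon C9 and carries the allyl chain, which runs from the methylene carbon C11 through C3 to the terminal carbon C1. Next to C9 stands C8, a ring carbon bearing one hydrogen. A pyridine ring, joined through the carbon beside its nitrogen, sits on the ring carbon para to C8.

The step as drawn is `c1ccc(-c2c[c:9]([O:2][CH2:11][CH:3]=[CH2:1])[cH:8][cH:10][cH:7]2)nc1>>C1=C(c2ccccn2)[CH:7]=[CH:10][C@@H:8]([CH2:1][CH:3]=[CH2:11])[C:9]1=[O:2]`.

As drawn, from left to right, this step is a Claisen-type [3,3]-sigmatropic rearrangement of an allyl vinyl or allyl aryl ether, sulfide or amine.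

C8-C1 forms and O2-C11 breaks in the same step. C9-O2 rises to a double bond, and C8-C9 drops to a single bond. C11-C3 rises to a double bond, and C3-C1 drops to a single bond. In the ring, C8-C10 drops to a single bond and C10-C7 rises to a double bond. C8 keeps its hydrogen, so the product is a ring ketone and the starting benzene ring is gone.

From these structures, the main cost of the climb should be partly disrupting the aromatic sextet as C8 pyramidalizes. The forecaster reasoned that reorganizing the six electrons would add an ordinary further cost. It judged that a group at the remote para position would do little to the barrier. For the overall energy, the forecaster argued that the new carbonyl and two conjugated carbon-carbon double bonds would offset the lost ring stabilization. It expected the pyridine ring to extend conjugation with the enone and tip the balance slightly toward the dienone. The forecaster concluded that the step would be essentially thermoneutral and marginally downhill.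

How high is the climb?

Unless the sentence names something else, read every energy as electronic energy at ωB97M-V/def2-TZVP on geometries from B3LYP-D3(BJ)/def2-SVP in the gas phase and every barrier as measured from the reactant at its lowest located minimum.

The calculation arrives at a barrier of 40.1 kcal/mol in electronic energy above the reactant at its lowest located minimum at ωB97M-V/def2-TZVP//B3LYP-D3(BJ)/def2-SVP in the gas phase.

The blind forecast of 32.0 kcal/mol for the barrier in electronic energy above the reactant at its lowest located minimum at ωB97M-V/def2-TZVP//B3LYP-D3(BJ)/def2-SVP in the gas phase turned out 8.1 kcal/mol too low.

Bringing in zero-point energy gives a barrier of 38.6 kcal/mol in electronic energy with zero-point energy above the reactant at its lowest located minimum at ωB97M-V/def2-TZVP//B3LYP-D3(BJ)/def2-SVP in the gas phase. Enthalpy comes next, with a barrier of 38.3 kcal/mol in enthalpy above the reactant at its lowest located minimum at ωB97M-V/def2-TZVP//B3LYP-D3(BJ)/def2-SVP in the gas phase. Moving on to free energy, the saddle point stands at a barrier of 39.7 kcal/mol in free energy (harmonic, 1 atm) above the reactant at its lowest located minimum at ωB97M-V/def2-TZVP//B3LYP-D3(BJ)/def2-SVP in the gas phase. The Grimme treatment of the low modes gives a barrier of 39.3 kcal/mol in free energy (low modes after Grimme, 1 atm) above the reactant at its lowest located minimum at ωB97M-V/def2-TZVP//B3LYP-D3(BJ)/def2-SVP in the gas phase.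

The standard state of a free energy for dissolved species is the fixed concentration to which every species is referred. On that footing the harmonic treatment gives a barrier of 39.7 kcal/mol in free energy (harmonic, 1 M) above the reactant at its lowest located minimum at ωB97M-V/def2-TZVP//B3LYP-D3(BJ)/def2-SVP in the gas phase. The Grimme treatment then gives a barrier of 39.3 kcal/mol in free energy (low modes after Grimme, 1 M) above the reactant at its lowest located minimum at ωB97M-V/def2-TZVP//B3LYP-D3(BJ)/def2-SVP in the gas phase.

Now for where the step leads. This step comes with a reaction energy that comes to 10.2 kcal/mol in electronic energy between the minima at the two ends of the path at ωB97M-V/def2-TZVP//B3LYP-D3(BJ)/def2-SVP in the gas phase. It also comes with a reaction energy that comes to 11.4 kcal/mol in electronic energy between the minima at the two ends of the path at B3LYP-D3(BJ)/def2-SVP in the gas phase. The calculation adds a reaction energy that comes to 8.8 kcal/mol in electronic energy between the reactant and the product, each at its lowest located minimum at ωB97M-V/def2-TZVP//B3LYP-D3(BJ)/def2-SVP in the gas phase.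

The blind forecast of -1.0 kcal/mol for the reaction energy in electronic energy between the reactant and the product, each at its lowest located minimum at ωB97M-V/def2-TZVP//B3LYP-D3(BJ)/def2-SVP in the gas phase turned out 9.8 kcal/mol too low.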